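`[N-:6]=[N+:8]=[O:2].CC(C)C[CH:4]=[C:5](C)C`

Take the alkene and look at what sits on its two carbons. C5 carries two methyl groups and bears no hydrogen. C4 carries one hydrogen and an isobutyl group, joined to it through a methylene end. So you can tell the two ends of the double bond apart at a glance. Now turn to the other partner, `[N-:6]=[N+:8]=[O:2]`. It is a chain of three atoms: O2 stands at one end, N8 in the middle with a formal positive charge, and N6 at the other end with a formal negative charge. Write the two side by side with the ring they give, and you have the reaction as drawn: `[N-:6]=[N+:8]=[O:2].CC(C)C[CH:4]=[C:5](C)C>>CC(C)C[C@@H:4]1[N:6]=[N:8][O:2][C:5]1(C)C`.

As drawn, from left to right, this step is a 1,3-dipolar cycloaddition of nitrous oxide to an alkene.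

Read the product side with me. O2 is now bonded to C5, so the carbon with the two methyl groups ends up next to oxygen. N6 is now bonded to C4, so the carbon with the isobutyl group ends up next to nitrogen. Two bonds form, O2-C5 and N6-C4. C5-C4 drops to a single bond, and O2-N8 drops to a single bond as well. The product, `CC(C)C[C@@H]1N=NOC1(C)C`, holds a ring of five atoms.

You need two conventions before we walk along the path. Energies are given in electronic energy at B3LYP-D3(BJ)/def2-SVP in the gas phase, unless something else is named, and a barrier is counted from the complex of the two partners. By bond order is meant the Wiberg bond order in the IAO basis.

Keep your eye on O2-C5 and N6-C4 from here on. Where does the transition state lie? The transition state comes at 42% of the stretch of the path in which the bonds change. Look at O2 and C5, then at N6 and C4. Once 42% of the stretch of the path in which the bonds change lies behind, the electronic energy at B3LYP-D3(BJ)/def2-SVP in the gas phase has come to 26.2 kcal/mol above the complex of the two partners; O2-C5 measures 2.15 Å (bond order 0.29), N6-C4 measures 2.02 Å (0.43).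

How high is the barrier? The calculation gives a 26.2 kcal/mol barrier in electronic energy above the complex of the two partners at B3LYP-D3(BJ)/def2-SVP in the gas phase, and right beside it stands a 30.5 kcal/mol barrier in electronic energy above the complex of the two partners at ωB97M-V/def2-TZVP//B3LYP-D3(BJ)/def2-SVP in the gas phase.

Where does this transition state stand on the scale from early to late? Judged by how far the bond changes have come at the transition state, 38% on average (under 40% early, over 60% late), the transition state is early; the per cent of the stretch says where it lies on the way, which is another measure. The path has a single stage.

What do O2-C5 and N6-C4 look like further along? Once 74% of the stretch of the path in which the bonds change lies behind, the electronic energy at B3LYP-D3(BJ)/def2-SVP in the gas phase has come to 15.5 kcal/mol above the complex of the two partners; O2-C5 measures 1.87 Å (bond order 0.59), N6-C4 measures 1.69 Å (0.81). The path goes on beyond the point at 74% of that stretch: the energy there is still 20.7 kcal/mol above the minimum at the product end of the path. The calculation finds a reaction energy in electronic energy between the minima at the two ends of the path at B3LYP-D3(BJ)/def2-SVP in the gas phase that comes to -5.2 kcal/mol.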